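The forecaster could see the two drawn structures, the labels on the reacting atoms, the bonds that change, and the level and medium of the calculation; it could see no energy, no distance and no bond order. As to the names, partner A is `[CH:1]#[N+:7][NH-:3]`, which bears C1, N3 and N7, and partner B is `[CH:4]#[C:8]B(OC)OC`, which bears C4 and C8. In partner A the three heavy atoms stand in a chain, C1 joined to N7 and N7 joined to N3, with a formal positive charge on N7 and a formal negative charge on N3. In partner B the triple bond runs from C8, which bears the boron atom with its two methoxy groups, to C4, which bears only a hydrogen. The product `COB(OC)[c:8]1[cH:1][n:7][nH:3][cH:4]1` is a five-membered ring. Two new bonds are needed to close it: C1-C8 forms and N3-C4 forms, and no bond of either molecule breaks. At the saddle point the reacting atoms make up a ring of five atoms.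

From these structures alone, the forecaster reasoned that the carbon end of the three-atom chain should be its more nucleophilic end. It reasoned that the anionic nitrogen end would commit less readily. The boron group was thought to pull down the empty orbitals of the alkyne and to take up negative charge arising on the carbon attached to it. The forecaster concluded that the carbon-carbon contact should be the tighter of the two at the saddle point, and that the nitrogen-carbon contact should still be noticeably wider. The forecaster judged both molecules to be reactive, so it expected a barrier of middling height above the complex. It also expected the closing of the ring to release much energy, so that the saddle point should come early on the path.

The geometry comes first. The optimised saddle point has C1-C8 at 2.42 Å at the transition state, against C1-C8 at 1.43 Å at the product end of the path. For this contact, the blind forecast of 2.20 Å for C1-C8 at the transition state was 0.22 Å too short. The other new bond is found with N3-C4 at 2.23 Å, and the finished ring has N3-C4 at 1.36 Å at the product end of the path. The blind forecast of 2.55 Å for N3-C4 at the transition state was 0.32 Å too long.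

The next question is how far the electrons have moved at this geometry. A convention is needed here: charges are IAO charges and bond orders are Wiberg bond orders in the IAO basis, at B3LYP-D3(BJ)/def2-SVP. By this count, C1-C8 stands at 15% of its change in bond order at the transition state, and N3-C4 stands at 20% of its change in bond order. The triple bond of partner B keeps a bond order of 2.58 for C8-C4, and within partner A the calculation finds a bond order of 2.13 for C1-N7 and a bond order of 1.48 for N7-N3. Between the two molecules, partner A has given up 0.09 e of charge at the transition state. On the place of the saddle point along the path, the blind forecast that the transition state would be early holds: this is an early transition state.

What remains is the height of the climb. For the energies, barriers are counted from the complex of the two partners; unless something else is named they are given in free energy (low modes after Grimme, 1 atm), in the gas phase, at ωB97M-V/def2-TZVP//B3LYP-D3(BJ)/def2-SVP. The ring closure comes with a reaction energy in free energy (low modes after Grimme, 1 atm) between the minima at the two ends of the path at ωB97M-V/def2-TZVP//B3LYP-D3(BJ)/def2-SVP in the gas phase that comes to -94.8 kcal/mol. The saddle point stands at a barrier in free energy (low modes after Grimme, 1 atm) above the complex of the two partners at ωB97M-V/def2-TZVP//B3LYP-D3(BJ)/def2-SVP in the gas phase that comes to 12.2 kcal/mol. Set against that number, the blind forecast of 17.0 kcal/mol for the barrier in free energy (low modes after Grimme, 1 atm) above the complex of the two partners at ωB97M-V/def2-TZVP//B3LYP-D3(BJ)/def2-SVP in the gas phase was 4.8 kcal/mol too high.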